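`CC(=O)/[CH:8]=[N+:5](/C)[O-:6].CO[CH:7]=[CH2:9]>>CO[C@H:7]1[C@@H:8](C(C)=O)[N:5](C)[O:6][CH2:9]1`

`CC(=O)/[CH:8]=[N+:5](/C)[O-:6].N#CC[CH:7]=[CH2:9]>>CC(=O)[C@@H:8]1[N:5](C)[O:6][CH2:9][C@@H:7]1CC#N`

The two reactions shown share their class: either one, taken from left to right as drawn, is a 1,3-dipolar cycloaddition of a nitrone to an alkene.

Same in both: the nitrone, and the labels on the alkene carbons. Left of each arrow stand two molecules. The nitrone has C8 double-bonded to N5; C8 also carries an acetyl group, N5 carries a methyl group and a formal positive charge, and O6 sits on N5 with the formal negative charge. The alkene has C7 double-bonded to the methylene end C9. Right of each arrow stands one molecule, with a five-membered ring running C7, C8, N5, O6, C9 and back to C7. For both members, two bonds form: C8-C7 and O6-C9. C8-N5 drops to a single bond and C7-C9 drops to a single bond; the formal charges on N5 and O6 are gone. Now the one changed group, which stands on C7 on both sides of the arrow. C7 is an atom whose bonds change: an alkene carbon on the left, a ring carbon between C8 and C9 on the right. The methoxy member has the oxygen of its methoxy group directly on C7. The cyanomethyl member has a methylene carbon on C7, and that carbon stands between C7 and the cyano group.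

Which member has the lower, that is the more negative, reaction energy is said only for differences above 1.0 kcal/mol; one definition serves both members: right-hand side less left-hand side, taken between the separate, relaxed molecules of the two sides; neither kind of energy has structures of its own: structures and harmonic frequencies are those of B3LYP-D3(BJ)/def2-SVP; what is compared throughout is the reaction energy at B3LYP-D3(BJ)/def2-SVP in the gas phase; each free energy is that of ideal gases at 1 atm and 298.15 K; a product that is one molecule has less free motion than the two reactants had, and only the free energy counts that loss of entropy.

The methoxy member's reaction energy in electronic energy amounts to -22.7 kcal/mol, the cyanomethyl member's to -26.2 kcal/mol: the cyanomethyl member is lower in reaction energy by 3.5 kcal/mol.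

The methoxy member has a reaction energy of -6.1 kcal/mol in free energy, the cyanomethyl member one of -8.3 kcal/mol: the cyanomethyl member is lower in reaction energy by 2.2 kcal/mol.

The difference, the cyanomethyl member's reaction energy less the methoxy member's, is what a formal exchange would cost or give: the cyanomethyl member's reaction forwards together with the methoxy member's backwards.

The shifts from electronic energy to free energy are +16.6 kcal/mol (the methoxy member) and +17.9 kcal/mol (the cyanomethyl member); that takes the difference from -3.5 kcal/mol to -2.2 kcal/mol: a change of 1.3 kcal/mol.

For 286 pairs from 353 reactions of the class, a reaction energy shifts by 17.5 kcal/mol in the median, a difference by 0.5 kcal/mol (sizes only); eight in ten differences change by 1.0 kcal/mol at most; of 195 pairs with a lower member in electronic energy, that member is still the lower in free energy in 174, the other one in none, and the call is too close in 21; this pair is part of that count.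

For a pair of the class that was not counted, estimate the difference in free energy by the one in electronic energy; eight times out of ten the two lie within 1.0 kcal/mol; the lower member stays the lower in 174 of 195 pairs that can be ranked; for a single reaction energy the median shift is 17.5 kcal/mol, two times the difference's 0.5 kcal/mol or more; the counts compare one setting with the other and give no verdict on the harmonic treatment.

In this pair the difference changes by 1.3 kcal/mol, outside the rule's 1.0 kcal/mol; and the cyanomethyl member keeps the lower reaction energy from electronic energy to free energy.

How often such an estimate holds was counted on some computed cases of the class; for further cases it may hold less often.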